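Bonds to make and break in `CC[C:2]#[N+:8][CH2-:1].C/[CH:6]=[CH:3]\OC(F)(F)F>>CC[C:2]1=[N:8][CH2:1][C@H:6](C)[C@@H:3]1OC(F)(F)F`: C2-C3 and C1-C6 form, and C3-C6 drops to a single bond.

As drawn, from left to right, this step is a 1,3-dipolar cycloaddition of a nitrile ylide to an alkene.

No sigma bond is drawn as breaking, and every atom on the left reappears on the right. The left side holds two molecules. One is the ylide, a chain of three heavy atoms with N8 in the middle. Its C1 is a methylene end with the formal minus charge, N8 has the formal plus charge, and C2 carries an ethyl group. The other molecule is the alkene, whose double bond joins C3 and C6. C3 carries a trifluoromethoxy group through its oxygen, C6 carries a methyl group, and each of these two carbons has one hydrogen. The methyl and trifluoromethoxy groups are drawn cis across the double bond. The right side is one molecule with no formal charges, a five-membered ring with one nitrogen in it. Going round, the ring reads C2, C3, C6, C1, N8. The triple bond of the ylide appears there as a ring double bond from C2 to the nitrogen. C3 and C6 are drawn as stereocentres on the product side, each with a defined configuration.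

Both reaction energies are differences between the separate, relaxed molecules of the two sides, product side less reactant side; throughout this class two molecules become one; energies, geometries and harmonic frequencies alike come from B3LYP-D3(BJ)/def2-SVP, gas phase. A correction of +5.9 kcal/mol leads from this step's reaction energy of -71.4 kcal/mol in electronic energy to -65.5 kcal/mol with zero-point energy. Zero-point energy is what vibrations hold even at absolute zero; where two molecules join, part of their translation and rotation turns into new vibrations, which add to the product side's zero-point energy. Taking every class together, over 22,029 computed steps in which two molecules become one, none larger than 28 non-hydrogen atoms, the corrections centre on a median of +4.5 kcal/mol, with four in five between +3.4 kcal/mol and +5.6 kcal/mol; without a class to go by, the estimate is the electronic reaction energy plus 4.5 kcal/mol, give or take 1.1 kcal/mol. That margin comes from the classes counted, most of them cycloadditions, and holds less often outside them. Narrowed to this class (262 counted steps) the median correction is +6.1 kcal/mol and four in five fall between +5.6 kcal/mol and +6.6 kcal/mol; this step lies inside that range. The class's rule gives a further step's reaction energy with zero-point energy as its electronic reaction energy plus 6.1 kcal/mol, give or take 0.5 kcal/mol, as far as that range reaches from the median; neither margin says how accurate a reaction energy is at this level: each measures the spread of the correction. Here the rule by the count of molecules yields -66.9 kcal/mol and the calculation -65.5 kcal/mol: a gap of 1.4 kcal/mol, outside that rule's margin of 1.1 kcal/mol. The class's rule yields -71.4 kcal/mol plus 6.1 kcal/mol, that is -65.3 kcal/mol, and leaves 0.2 kcal/mol to the computed -65.5 kcal/mol: inside the class's margin of 0.5 kcal/mol; of the two the class's rule lands nearer.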